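`O[C:3]#[C:2][C:1](O)=[O:8].[H][H]`

Notes to self on one saddle point. The ring in which the bonds change has six atoms at the saddle point: C3, C2, C1, O8, Ha, Hb. Going round it, the carbon chain C3, C2, C1 and the carbonyl oxygen O8 come from `O=C(O)C#CO`, and Ha and Hb are the two atoms of `[H][H]`. The labelled reaction is `O[C:3]#[C:2][C:1](O)=[O:8].[H][H]>>O[CH:3]=[C:2]=[C:1](O)[OH:8]`.

Reading the drawn structures: Ha-Hb breaks. C3-Hb forms at the alkyne carbon that carries the hydroxyl group. O8-Ha forms at the carbonyl oxygen of the acid group. Inside the chain, C1-O8 drops to a single bond, C1-C2 rises to a double bond, and the triple bond C3-C2 is drawn as a double bond afterwards. The product `O[CH:3]=[C:2]=[C:1](O)[OH:8]` therefore has two cumulated double bonds along C3, C2, C1, with two hydroxyl groups on C1.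

The saddle point and the minima on both sides were optimised at B3LYP-D3(BJ)/def2-SVP in the gas phase. Every other level is a single point on those structures. What I want to keep for later: how high is the barrier, and by how much does the number differ when the level is changed?

Convention for everything below: unless something else is named, an energy here is an electronic energy at B3LYP-D3(BJ)/def2-SVP in the gas phase, and a barrier is counted from the separated molecules.

Shifts come before the barriers themselves. What does the dispersion term do within the geometry's own level? In the calculation, at B3LYP-D3(BJ)/def2-SVP, in electronic energy, the D3(BJ) dispersion term lowers the barrier, counted from the separated molecules, by 2.7 kcal/mol. Next in line is a different functional with a triple-zeta basis set: going from B3LYP-D3(BJ)/def2-SVP to M06-2X/def2-TZVP//B3LYP-D3(BJ)/def2-SVP, in electronic energy in the gas phase, raises the barrier, counted from the separated molecules, by 8.8 kcal/mol. For the remaining level, going from B3LYP-D3(BJ)/def2-SVP to ωB97M-V/def2-TZVP//B3LYP-D3(BJ)/def2-SVP, in electronic energy in the gas phase, raises the barrier, counted from the separated molecules, by 6.2 kcal/mol.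

Now the barriers, same order of levels. The geometry's own level has a 35.9 kcal/mol barrier in electronic energy above the separated molecules at B3LYP-D3(BJ)/def2-SVP in the gas phase. With the dispersion term left out there is a 38.6 kcal/mol barrier in electronic energy above the separated molecules at B3LYP/def2-SVP//B3LYP-D3(BJ)/def2-SVP in the gas phase. The next single point yields a 44.7 kcal/mol barrier in electronic energy above the separated molecules at M06-2X/def2-TZVP//B3LYP-D3(BJ)/def2-SVP in the gas phase. The remaining single point comes out as a 42.1 kcal/mol barrier in electronic energy above the separated molecules at ωB97M-V/def2-TZVP//B3LYP-D3(BJ)/def2-SVP in the gas phase.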